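Start with the drawing: `CC[C:2]#[N+:6][O-:9].CN(C)C(=O)[C:8]#[N:3]>>CC[c:2]1[n:6][o:9][c:8](C(=O)N(C)C)[n:3]1`.

On the left, C2 carries an ethyl group and is triple-bonded to N6, which bears the plus charge; N6 in turn holds O9, which bears the minus charge. So the reacting end of this partner is a chain of three atoms, C2, N6 and O9, with the ethyl group as its one substituent. The other partner has C8 triple-bonded to N3, and next to C8 sits the carbonyl of a dimethylamide group. N3 carries no other group.

The product as drawn holds a ring of five atoms. The ethyl group stays on C2 and the dimethylamide group stays on C8.

As drawn, from left to right, this step is a 1,3-dipolar cycloaddition of a nitrile oxide to a cyano group.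

Two bonds form: C2-N3 and O9-C8. C2-N6 and N3-C8 are drawn as triple bonds on the left and stand in the ring on the right. N6-O9 is there on both sides of the arrow. A practical chemist wants three things here: the height of the climb, the place of its top, and the order of the two new bonds.

Throughout, the level is B3LYP-D3(BJ)/def2-SVP in the gas phase, the energies are given in electronic energy and a barrier is counted from the complex of the two partners, unless something else is named. For how far a bond has got, the bond orders are of Wiberg's kind, in the IAO basis.

Keep an eye on two pairs of atoms, C2 with N3 and O9 with C8. 3% of the way along the stretch of the path in which the bonds change, the electronic energy at B3LYP-D3(BJ)/def2-SVP in the gas phase lies 12.1 kcal/mol above the complex of the two partners; C2-N3 measures 2.35 Å (bond order 0.08), O9-C8 measures 2.55 Å (0.06).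

Where does the transition state lie? The transition state comes at 34% of the stretch of the path in which the bonds change. Is that early or late? Early or late is judged here by the bond orders: on average the two forming bonds have come 24% of their way at the transition state (early under 40%, late over 60%), which makes it early; the place on the way, in per cent of the stretch, is a second measure.

How high is the barrier? The calculation gives a barrier that comes to 19.1 kcal/mol in electronic energy above the complex of the two partners at B3LYP-D3(BJ)/def2-SVP in the gas phase. Right beside it stands a barrier that comes to 20.3 kcal/mol in electronic energy above the complex of the two partners at ωB97M-V/def2-TZVP//B3LYP-D3(BJ)/def2-SVP in the gas phase. The path has a single stage.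

Do C2-N3 and O9-C8 change together, or one after the other? Along the path O9-C8 lags behind C2-N3. On the two sides of the ring, C2-N3 reaches half of its change at 49% of the stretch of the path in which the bonds change, and O9-C8 reaches half of its change at 66% of that stretch.

Go back to the same two pairs, C2 with N3 and O9 with C8, at one further point. 51% of the way along the stretch of the path in which the bonds change, the electronic energy at B3LYP-D3(BJ)/def2-SVP in the gas phase lies 13.7 kcal/mol above the complex of the two partners; C2-N3 measures 1.76 Å (bond order 0.65), O9-C8 measures 2.07 Å (0.39). From the point at 51% of that stretch the energy has 55.5 kcal/mol yet to fall to the minimum at the product end of the path. For the step, the calculation finds a reaction energy of -41.8 kcal/mol in electronic energy between the minima at the two ends of the path at B3LYP-D3(BJ)/def2-SVP in the gas phase.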